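Student: How high is the barrier for moving the methyl group in `C/C(=[O+]/[NH-])N(C)C` from one nitrogen to the other, and what does the saddle point look like?

Tutor: Let us begin where a forecaster began who saw only the drawn structures. The forecaster thought at once of an internal methyl transfer onto a nitrogen that bears a formal negative charge. Here is what anyone can read from the drawing `C/[C:8](=[O+:3]/[NH-:9])[N:6](C)[CH3:4]>>C/[C:8]([O:3][NH:9][CH3:4])=[N:6]/C`. The methyl carbon C4 sits on N6. N6 is joined to C8, C8 to O3, and O3 to N9. O3 carries the formal positive charge and N9 the formal negative one. In the product `C/[N:6]=[C:8](/C)[O:3][NH:9][CH3:4]` both formal charges are gone. C4-N6 breaks and C4-N9 forms.

The forecaster reasoned that a methyl carbon is a reluctant migrant, and that it should want its incoming and leaving nitrogen on a straight line. It reasoned that the short chain linking N6 to N9 could allow no such line, so the barrier should be pushed up. Against this, the forecaster argued that the anionic N9 should attack eagerly, and that N6 should leave readily as the neutral imine unit is regained. It also expected the loss of the two formal charges to pull the barrier down somewhat. Weighing these, the forecaster guessed a barrier. For the geometry, the forecaster expected both partial bonds to be stretched almost alike, with the one to N6 somewhat the shorter of the two. The forecaster pictured the carbon as midway, and it judged the transition state to be central.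

Now to the calculation, beginning with geometry. C4 starts out bonded to N6, with C4-N6 at 1.46 Å at the reactant end of the path. At the saddle point the optimised structure has C4-N6 at 2.08 Å at the transition state. On this distance, the forecast of 1.98 Å for C4-N6 is 0.10 Å shorter than the calculated value and counts as a hit. The other partner of the methyl carbon is N9, and the same structure shows C4-N9 at 2.24 Å. The forecast of 2.08 Å for C4-N9 is 0.16 Å shorter than the calculated value.

How far have the two bonds come? A word on the measures: the bond orders are of Wiberg's kind, in the IAO basis and the charges are IAO charges, at B3LYP-D3(BJ)/def2-SVP. The saddle point carries a bond order of 0.47 for C4-N6 at the transition state and a bond order of 0.47 for C4-N9. By these measures, the two forming and breaking bonds have made 48% of their change in bond order on average. As for its place on the path, the blind forecast that the transition state would be central holds: this is a central transition state.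

The energy remains. The convention comes before the number: what follows is electronic energy at ωB97M-V/def2-TZVP on geometries from B3LYP-D3(BJ)/def2-SVP in the gas phase wherever nothing else is named, with each barrier counted from the minimum at the reactant end of the path. The transfer of C4 costs a 52.5 kcal/mol barrier in electronic energy above the minimum at the reactant end of the path at ωB97M-V/def2-TZVP//B3LYP-D3(BJ)/def2-SVP in the gas phase. For this height, the blind forecast of 38.0 kcal/mol for the barrier in electronic energy above the minimum at the reactant end of the path at ωB97M-V/def2-TZVP//B3LYP-D3(BJ)/def2-SVP in the gas phase lies 14.5 kcal/mol under the calculated value.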